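In `CC(=O)[N-:3][N+:5](C)=[CH2:2]` an acetyl group sits on N3, which carries the formal negative charge; N5, next to it, carries the formal positive charge and a methyl group; and C2, doubly bonded to N5, is a bare methylene end with two hydrogens. In `Br[C:7]#[CH:6]` a bromine atom sits on C7, and C6, at the other end of the triple bond, bears one hydrogen. The reaction as drawn is `CC(=O)[N-:3][N+:5](C)=[CH2:2].Br[C:7]#[CH:6]>>CC(=O)[N:3]1[N:5](C)[CH2:2][C:7](Br)=[CH:6]1`. The step drawn here, read from left to right, is a 1,3-dipolar cycloaddition of an azomethine imine to an alkyne.

The atoms C2, N5 and N3 make up a chain with N5 in the middle, and the two ends of that chain are the atoms that take up new bonds. Their partners are the two carbons of the alkyne. The drawing pairs them in one particular way. C2-C7 forms, which joins the methylene end to the carbon that bears bromine. N3-C6 forms, which joins the nitrogen that bears the acetyl group to the carbon that bears hydrogen. The opposite pairing of the ends is a separate reaction, and the drawing says nothing about it. Two bonds form and none breaks as drawn. C2-N5 drops to a single bond, and C7-C6 drops to a double bond. The nitrogen-nitrogen single bond and the carbon-oxygen double bond of the acetyl group are drawn the same on both sides.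

The product `CC(=O)[N:3]1[CH:6]=[C:7](Br)[CH2:2][N:5]1C` holds a new five-membered ring of two nitrogen atoms and three carbon atoms. N3 and N5 now bear no formal charge, C2 is a ring methylene, and the ring double bond joins C7, with its bromine, to C6, with its hydrogen.

B3LYP-D3(BJ)/def2-SVP for energies, geometries and harmonic frequencies alike, ideal gases at 298.15 K and 1 atm each; in this class two molecules meet at the saddle point, and barriers count from the separated molecules. A Gibbs free energy of activation adds to the electronic barrier the changes in zero-point energy, thermal enthalpy and, times minus the temperature, entropy. A correction of +11.9 kcal/mol leads from 7.2 kcal/mol in electronic energy to 19.1 kcal/mol in free energy. By itself the entropy term is +11.6 kcal/mol: two molecules that moved freely are one unit at the saddle point, and that motion is now vibration. In the 54 reactions counted for this class the median correction is +13.2 kcal/mol, four in five from +11.7 kcal/mol to +15.0 kcal/mol; here it lies inside that range. For a further reaction of the class: its electronic barrier plus 13.2 kcal/mol, margin 1.8 kcal/mol: enough in at least four of five counted reactions. Here: 20.4 kcal/mol by the sum, 19.1 kcal/mol by the calculation: 1.3 kcal/mol apart, inside the margin.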